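`c1c[c:5]([c:6](-[c:4]2[c:7]3ccccc3c(n(CCn3ccnc3)[n:1]2)=O)[s:2]1)[CH2:3]C` is compound P. I start at its methyl end. The methyl sits on a methylene carbon, and that carbon sits on C5 of a thiophene. One step along the ring, C6 carries the bond to C4 of a phthalazinone. C6-C4 is my moving part. Beyond it, the nitrogen next to N1 carries a short carbon chain, and the chain ends in an imidazole. The carbonyl stands on the far side of that nitrogen, away from the axis. Of the four atoms beside the axis of compound P, C7 belongs to a fused ring, N1 is bare, C5 bears a methylene carbon and S2 is bare.

The step, each time, is the passage of two linked aromatic rings through a common plane.

I draw all my numbers from a single source.

Energies and coordinates were obtained with a neural network potential named OrbMol v2.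

`c1[c:13]([c:8]([cH:11]cc1)-[c:10]1[n:12]nc(c2cccc[c:9]12)Nc1ccc(cc1)CC(=O)N)[CH2:14]C` is compound Q. This time I start at the amide end. An acetamide group hangs on a benzene ring. Across that ring, an amino bridge leads to a phthalazine. I follow the phthalazine round to C10, which carries the bond to C8 of a second benzene ring. C8-C10 is the moving part here. An ethyl group stands on C13, beside C8. Next to the axis of compound Q, C9 belongs to a fused ring, N12 is bare, C13 bears a methylene carbon and C11 bears a hydrogen.

`C(C)C[CH2:15][n:17]1[c:20](-[c:18]2[s:16]c(SC)c3C(CCC[c:21]32)=O)[n:19]nc1S` is compound R. I begin at the tip of a butyl chain and walk down it. Its last carbon sits on N17 of a triazole. The triazole also holds a thiol group. Its carbon C20 carries the bond to C18 of a thiophene, and C20-C18 is the axis I want. The thiophene holds a methylthio group on the far side of S16. It shares an edge with a cyclohexanone through C21. Around C20-C18 of compound R, N17 bears a methylene carbon, N19 is bare, C21 belongs to a fused ring and S16 is bare.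

The molecules differ in more than the groups beside the axis.

How do the barriers rank?

I picture each ring swinging through the plane of its partner. Going through the plane brings C5 of compound P past N1 and S2 past C7. Going through the plane brings C13 of compound Q past N12 and C11 past C9. At the saddle point N17 of compound R faces S16 and N19 faces C21.

The potential imitates ωB97M-V in def2-TZVPD.

I take the molecules in the order I drew them.

The scale is gas-phase electronic energy, from the starting form.

First I find a saddle point 7.8 kcal/mol above the start for compound P.

Each barrier comes from one starting conformer only.

The twist of one ring against the other of compound P is about 70° in the form it leaves, 2° in the transition state and about 55° in the form it reaches. At the saddle point, where C5 of compound P meets N1, H3···N1 is down to 2.38 Å. Counted from the start, the final form of compound P is 1.2 kcal/mol higher.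

Next comes a climb of 16.2 kcal/mol to the saddle point for compound Q. The angle between the two ring planes of compound Q reads 12° at the transition state, against about 70° in the form it leaves and about 65° in the form it reaches. Where C13 of compound Q passes N12, the nearest approach is H14···N12 at 2.23 Å. The end of compound Q lies at 0.0 kcal/mol against the start, which counts as level.

The last entry on my page is a 1.6 kcal/mol barrier for compound R. At the transition state the twist of one ring against the other of compound R comes to 5°; it is about 50° in the form it leaves and about 45° in the form it reaches. On the edge where N17 of compound R faces S16, the closest contact at the transition state is H15···S16 at 2.54 Å. The end of compound R lies at 0.2 kcal/mol against the start, which counts as level.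

Each molecule has one located transition state here, and others may exist.

I set the saddle points side by side and write down the order.

Ranked by rising barrier: compound R, compound P, compound Q.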